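`C/[CH:4]=[C:8](C)/[CH:2]=[CH:6]/N`

A: One bond has to be made: C6-C4 forms, joining the two ends of the chain C4, C8, C2, C6. Inside that chain C8-C4 drops to a single bond, C8-C2 rises to a double bond, and C2-C6 drops to a single bond.

B: Write the structures out, please.

A: The open chain is `C/[CH:4]=[C:8](C)/[CH:2]=[CH:6]/N`, and the closed product is `C[C@H:4]1[C@H:6](N)[CH:2]=[C:8]1C`. C6 bears the amino group, C4 a methyl group, C8 the other methyl group.

B: And the shape at the saddle point?

A: There the reacting atoms C4, C8, C2 and C6 form a ring of four atoms.

B: No bond is marked as breaking, then. What I want is the height of the climb, and how far that number depends on the level at which it is evaluated. What is the convention?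

A: For this step the level is B3LYP-D3(BJ)/def2-SVP in the gas phase and the energies are given in electronic energy, unless something else is named; a barrier is counted from the minimum at the reactant end of the path. The saddle point and the minima on both sides were optimised there, and the other levels are single points on those structures.

B: Start with the level of the geometry itself. How high is the barrier?

A: The calculation finds a barrier of 34.6 kcal/mol in electronic energy above the minimum at the reactant end of the path at B3LYP-D3(BJ)/def2-SVP in the gas phase.

B: Now the same functional and basis set with the dispersion term left off.

A: That evaluation comes out as a barrier of 35.2 kcal/mol in electronic energy above the minimum at the reactant end of the path at B3LYP/def2-SVP//B3LYP-D3(BJ)/def2-SVP in the gas phase.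

B: And the third level?

A: Here the closure has a barrier of 36.1 kcal/mol in electronic energy above the minimum at the reactant end of the path at M06-2X/def2-TZVP//B3LYP-D3(BJ)/def2-SVP in the gas phase.

B: What about the energy of the closed product against the open chain, in the same order of levels?

A: The optimised minima yield a reaction energy of 12.7 kcal/mol in electronic energy between the minima at the two ends of the path at B3LYP-D3(BJ)/def2-SVP in the gas phase. Next comes a reaction energy of 13.2 kcal/mol in electronic energy between the minima at the two ends of the path at B3LYP/def2-SVP//B3LYP-D3(BJ)/def2-SVP in the gas phase. The last entry is a reaction energy of 10.5 kcal/mol in electronic energy between the minima at the two ends of the path at M06-2X/def2-TZVP//B3LYP-D3(BJ)/def2-SVP in the gas phase.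

B: Back to the barrier. What does the dispersion term do to it?

A: As computed, at B3LYP-D3(BJ)/def2-SVP, in electronic energy, the D3(BJ) dispersion term moves the barrier, counted from the minimum at the reactant end of the path, by 0.6 kcal/mol, which counts as about the same.

B: And the shift against the geometry's own level for the third one?

A: For this saddle point, in electronic energy in the gas phase, the change from B3LYP-D3(BJ)/def2-SVP to M06-2X/def2-TZVP//B3LYP-D3(BJ)/def2-SVP raises the barrier, counted from the minimum at the reactant end of the path, by 1.5 kcal/mol.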